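`C[C:6]#[N+:7][CH2-:4].C/[CH:8]=[CH:2]\OC(F)(F)F`

Which alkene carbon ends up joined to the methylene end C4 when `C[C:6]#[N+:7][CH2-:4]` adds across `C/[CH:8]=[CH:2]\OC(F)(F)F`? Two answers are open, and this discussion keeps to what the calculation shows about each of them.

The structures set out the choice. In the three-atom partner, C4 is the methylene end, N7 is the central atom and C6 is the carbon that carries a methyl group. In the alkene, C8 carries a methyl group and C2 carries the trifluoromethoxy group. Each alkene carbon can bond to either end of the three-atom partner, so the two orientations form a fork.

One path is drawn as `C[C:6]#[N+:7][CH2-:4].C/[CH:8]=[CH:2]\OC(F)(F)F>>C[C:6]1=[N:7][CH2:4][C@H:2](OC(F)(F)F)[C@@H:8]1C`. Here C6-C8 and C4-C2 form, and C2 ends up bonded to the methylene carbon C4 in `CC1=NC[C@H](OC(F)(F)F)[C@@H]1C`. The other path is drawn as `C[C:6]#[N+:7][CH2-:4].C/[CH:8]=[CH:2]\OC(F)(F)F>>C[C:6]1=[N:7][CH2:4][C@H:8](C)[C@@H:2]1OC(F)(F)F`. Here C6-C2 and C4-C8 form, and C2 ends up bonded to C6, the ring carbon with the methyl group, in `CC1=NC[C@H](C)[C@@H]1OC(F)(F)F`. Either way two bonds form, the alkene double bond drops to a single bond, the C6-N7 triple bond drops to a double bond and a ring of five atoms closes.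

Three matters remain open. How far has each new bond come at the saddle point of each path? How high does each barrier stand above the common zero? And what, at the saddle points, tells the two paths apart?

For all that concerns bonds and atoms, the charges are IAO charges and the bond orders are of Wiberg's kind, in the IAO basis, at B3LYP-D3(BJ)/def2-SVP.

Take the path that joins C4 to C2. The optimised saddle point shows lengths of 2.38 Å for C6-C8 and 2.48 Å for C4-C2 at the transition state of the trifluoromethoxy-bearing carbon at unsubstituted carbon path. As for how far each bond has come, at the transition state of the trifluoromethoxy-bearing carbon at unsubstituted carbon path, C6-C8 and C4-C2 are about equally far along.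

Now take the path that joins C4 to C8. Its saddle point shows lengths of 2.36 Å for C6-C2 and 2.55 Å for C4-C8 at the transition state of the trifluoromethoxy-bearing carbon at substituted carbon path. On the same question of progress, C6-C2 and C4-C8 are about equally far along at the transition state of the trifluoromethoxy-bearing carbon at substituted carbon path. Where along the reaction do these saddle points stand? The transition state is early in both paths.

The heights come next. Here the level is ωB97M-V/def2-TZVP//B3LYP-D3(BJ)/def2-SVP in the gas phase, energies are told in electronic energy and a barrier is measured from the separated molecules, save where something else is named. In the calculation, the barrier in electronic energy above the separated molecules at ωB97M-V/def2-TZVP//B3LYP-D3(BJ)/def2-SVP in the gas phase on the trifluoromethoxy-bearing carbon at unsubstituted carbon path, 7.7 kcal/mol, and that on the trifluoromethoxy-bearing carbon at substituted carbon path, 7.8 kcal/mol, are about the same. Put as a gap, the barrier in electronic energy above the separated molecules at ωB97M-V/def2-TZVP//B3LYP-D3(BJ)/def2-SVP in the gas phase of the trifluoromethoxy-bearing carbon at substituted carbon path and that of the trifluoromethoxy-bearing carbon at unsubstituted carbon path lie 0.1 kcal/mol apart, which counts as about the same. The trifluoromethoxy-bearing carbon at unsubstituted carbon path and the trifluoromethoxy-bearing carbon at substituted carbon path lie too close to name a winner.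

The reacting atoms can still be set side by side, one at a time. Start with the methylene end of the three-atom partner. The charge on C4 at the transition state of the trifluoromethoxy-bearing carbon at substituted carbon path, -0.27 e, is more negative than that at the transition state of the trifluoromethoxy-bearing carbon at unsubstituted carbon path, -0.24 e. At the end that carries the methyl group, the charge on C6 at the transition state of the trifluoromethoxy-bearing carbon at unsubstituted carbon path, 0.05 e, is more negative than that at the transition state of the trifluoromethoxy-bearing carbon at substituted carbon path, 0.08 e. The alkene carbons carry -0.15 e on C8 at the transition state of the trifluoromethoxy-bearing carbon at unsubstituted carbon path and -0.03 e on C2. Their counterparts on the other path carry 0.00 e on C2 at the transition state of the trifluoromethoxy-bearing carbon at substituted carbon path and -0.17 e on C8.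

The two products can be compared as well. For these ring compounds, the reaction energy in electronic energy between the separate, relaxed molecules of the two sides at ωB97M-V/def2-TZVP//B3LYP-D3(BJ)/def2-SVP in the gas phase on the trifluoromethoxy-bearing carbon at substituted carbon path, -77.7 kcal/mol, is higher than that on the trifluoromethoxy-bearing carbon at unsubstituted carbon path, -78.8 kcal/mol. One pair of barriers remains: the barrier in electronic energy above the separated molecules at B3LYP-D3(BJ)/def2-SVP in the gas phase on the trifluoromethoxy-bearing carbon at unsubstituted carbon path, 4.9 kcal/mol, and that on the trifluoromethoxy-bearing carbon at substituted carbon path, 5.0 kcal/mol, are about the same.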